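`c1ccc([C:6]2=[C:1](C3CCC3)[C:5](=[O:3])[C:7](=[O:9])[O:4]2)cc1`

One group separates these two reactions: the group on C1 is cyclobutyl in one member and formyl in the other. The cyclobutyl member runs as `c1ccc([C:6]2=[C:1](C3CCC3)[C:5](=[O:3])[C:7](=[O:9])[O:4]2)cc1>>[O+:9]#[C-:7].c1ccc([C:6](=[O:4])[C:1](C2CCC2)=[C:5]=[O:3])cc1`, and the formyl member starts from `O=C[C:1]1=[C:6](c2ccccc2)[O:4][C:7](=[O:9])[C:5]1=[O:3]`, its reacting atoms labelled in the same way. Each reactant is a five-membered ring. C6 carries a phenyl group in both members.

What do the drawings demand? Two bonds break, O4-C7 and C7-C5, and C7 leaves with O9 as carbon monoxide. The ring is gone, and an open chain stays behind. O4-C6 rises to a double bond, C5-C1 rises to a double bond, C7-O9 rises to a triple bond, and C1-C6 drops to a single bond.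

Where, then, does the change sit? C1 neither gains a bond nor loses one. It stands next to C5, and C5 loses C7. That placing raises questions and answers none of them. Does a group on C1 reach the barrier at all? Does it reach C7-C5, one atom away from it? Does it reach O4-C7, further off?

A height needs its terms. Unless something else is named, an energy here is an electronic energy at ωB97M-V/def2-TZVP on geometries from B3LYP-D3(BJ)/def2-SVP in the gas phase, and a barrier is counted from the reactant at its lowest located minimum. For this pair, the calculation finds that from the cyclobutyl member to the formyl member the barrier in electronic energy above the reactant at its lowest located minimum at ωB97M-V/def2-TZVP//B3LYP-D3(BJ)/def2-SVP in the gas phase goes down by 3.4 kcal/mol, from 32.2 kcal/mol to 28.8 kcal/mol.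

That is a statement about energy alone. What has to be known next is the state of the bonds at the saddle point, and progress needs a definition as well: the bond orders are of Wiberg's kind, in the IAO basis, at B3LYP-D3(BJ)/def2-SVP. The question for C7-C5, with C5 next to the changed group, is how long it is at the transition state and what share of its change in bond order it has made. The same question then goes to O4-C7. In the calculation, the two members are about the same in the O4-C7 distance, the C7-C5 distance, the share of its change in bond order that O4-C7 has made and the share of its change in bond order that C7-C5 has made, all at the transition state.

Within each member, which of the two breaking bonds has come further? Taking the members in turn, at the transition state of the cyclobutyl member, C7-C5 is less advanced than O4-C7, and at the transition state of the formyl member, C7-C5 is less advanced than O4-C7.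

Where along the path does the saddle point stand, between the ring and the separated products? The transition state is late in both members.

And where does the step end, once carbon monoxide and the open chain have parted? As computed, the reaction energy in electronic energy between the separate, relaxed molecules of the two sides at ωB97M-V/def2-TZVP//B3LYP-D3(BJ)/def2-SVP in the gas phase for the cyclobutyl member, 15.9 kcal/mol, is higher than that for the formyl member, 12.0 kcal/mol.

How far does the effect on the barrier hang on the level used for the energy? The calculation holds a second pair of barriers: the barrier in electronic energy above the reactant at its lowest located minimum at B3LYP-D3(BJ)/def2-SVP in the gas phase for the cyclobutyl member, 34.2 kcal/mol, is higher than that for the formyl member, 32.7 kcal/mol.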